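`C[C:6]#[N+:4][S-:5].COC(=O)O[CH:1]=[C:3](C)C>>COC(=O)O[C@@H:1]1[C:6](C)=[N:4][S:5][C:3]1(C)C`

`[CH:6]#[N+:4][S-:5].COC(=O)O[CH:1]=[C:3](C)C>>COC(=O)O[C@@H:1]1[CH:6]=[N:4][S:5][C:3]1(C)C`

Taken from left to right as drawn, the one reaction is a 1,3-dipolar cycloaddition of a nitrile sulfide to an alkene and so is the other.

The methyl member and the hydrogen member share the same alkene partner: C1 carries a hydrogen atom and the oxygen of a methyl carbonate group, and it is double-bonded to C3, which carries two methyl groups. On each left-hand side this alkene stands beside a nitrile sulfide, a chain of C6, N4 and S5 with a triple bond between C6 and N4, a positive formal charge on N4 and a negative one on S5. Each right-hand side is one molecule with a five-membered ring and no formal charges. The ring atoms, in order, are C1, C6, N4, S5 and C3. Two bonds form, C6-C1 and S5-C3, and neither reaction breaks a bond outright. C1-C3 drops to a single bond. C6-N4 is drawn triple on the left and double on the right. The one group that is changed is the substituent on C6: the methyl member has a methyl group there, the hydrogen member a hydrogen atom. On both sides of each reaction this group sits directly on C6, an atom whose bonds change.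

Lower means further towards the negative; at 1.0 kcal/mol or less apart, two reaction energies are too close to call; both reaction energies are defined alike: the difference between the separate, relaxed molecules of the two sides, with the left-hand side subtracted; only the level changes; the reaction energies stay electronic and in the gas phase; the structures of reactants and products were optimised once, at B3LYP-D3(BJ)/def2-SVP, and both levels use them.

The methyl member's reaction energy at M06-2X/def2-TZVP amounts to -41.4 kcal/mol, the hydrogen member's to -45.0 kcal/mol: a difference of 3.6 kcal/mol, and the hydrogen member lies lower.

Taken at ωB97M-V/def2-TZVP, the reaction energy is -48.3 kcal/mol in the methyl member's case and -50.8 kcal/mol in the hydrogen member's: a difference of 2.5 kcal/mol, and the hydrogen member lies lower.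

Run the hydrogen member's reaction forwards and the methyl member's backwards, on paper: the energy of that exchange is the hydrogen member's reaction energy less the methyl member's.

Putting ωB97M-V/def2-TZVP in place of M06-2X/def2-TZVP shifts the methyl member's reaction energy by -6.9 kcal/mol and the hydrogen member's by -5.8 kcal/mol; that takes the difference from -3.6 kcal/mol to -2.5 kcal/mol: a change of 1.1 kcal/mol.

For this class the count runs over 1,131 pairs, which draw on 621 reactions: 0.4 kcal/mol is the median size of a difference's change, 6.0 kcal/mol that of a reaction energy's shift; in eight pairs out of ten the change is 0.8 kcal/mol or less; of 890 pairs with a lower member at M06-2X/def2-TZVP, that member is still the lower at ωB97M-V/def2-TZVP in 823, the other one in none, and the call is too close in 67; this pair is part of that count.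

In the case of one more pair from this class, carry the difference at M06-2X/def2-TZVP over unchanged; eight times out of ten the difference at ωB97M-V/def2-TZVP lies within 0.8 kcal/mol of that; in 823 of the 890 ranked pairs the lower member stays the same; for a single reaction energy the median shift is 6.0 kcal/mol, two times the difference's 0.4 kcal/mol or more; the accuracy of either level is not what these counts test.

This pair's own difference changes by 1.1 kcal/mol between the two settings, outside the rule's 0.8 kcal/mol; at M06-2X/def2-TZVP as at ωB97M-V/def2-TZVP, the lower reaction energy belongs to the hydrogen member.

How often such an estimate holds was counted on some computed cases of the class; for further cases it may hold less often.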